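Look at `C[C:5](=[O:1])O/[C:6](N)=[CH:4]/O` with me, and begin where the forecaster began. The forecaster thought at once of a four-membered ring closing inside one molecule. You can read that off the drawing yourself. The ester carbonyl is C5 with O1, and the double bond next door runs from C6 to C4. C6 bears the amino group and C4 bears the hydroxyl group. C5 and C6 are already tied to each other through the ester oxygen. In the step `C[C:5](O/[C:6](N)=[CH:4]/O)=[O:1]>>C[C@:5]12O[C@@:6]1(N)[C@H:4](O)[O:1]2` the bond C5-C6 forms and the bond C4-O1 forms. The four reacting atoms therefore make a ring of four, and the ester oxygen ends up in a ring of three fused to it, as in `C[C@@]12O[C@@H](O)[C@]1(N)O2`.

What did the forecaster make of that? The forecaster reasoned that a thermal addition of a carbonyl group across an alkene is disfavoured by orbital symmetry. It reasoned that the fused product would pay heavily for its two small rings and for the conjugation it gives up. The barrier was expected to be very high for both reasons. The forecaster argued that a costly product should pull the transition state toward itself, so that the saddle point would come late. On the two new bonds, the forecaster judged the substituents to be poorly matched to the carbonyl group, so it expected only a mild difference between the two closures. It thought that the carbonyl oxygen would be the more nucleophilic partner, and it expected C4-O1 to be the shorter of the two contacts. The forecaster held that the tether would keep the whole arrangement tight.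

Now to the calculation, geometry to begin with. The saddle point it finds has lengths of 1.61 Å for C5-C6 and 2.20 Å for C4-O1 at the transition state. The guess that C4-O1 would be the shorter of the two contacts therefore does not hold. Where do these bonds end up? The calculation gives a C5-C6 distance of 1.45 Å at the product end of the path and a C4-O1 distance of 1.46 Å.

How far along is each bond in electronic terms? A word on definitions: the charges are IAO charges and the bond orders are of Wiberg's kind, in the IAO basis, at B3LYP-D3(BJ)/def2-SVP. By that measure, C5-C6 stands at 68% of its change in bond order at the transition state, while C4-O1 stands at 24% of its change in bond order. For the pair, the two forming bonds have made 46% of their change in bond order on average. The calculation also finds that the path has a single stage.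

How high is the climb? You need the convention for that: what follows is electronic energy at ωB97M-V/def2-TZVP on geometries from B3LYP-D3(BJ)/def2-SVP in the gas phase wherever nothing else is named, with each barrier counted from the minimum at the reactant end of the path. The calculation gives a 68.5 kcal/mol barrier in electronic energy above the minimum at the reactant end of the path at ωB97M-V/def2-TZVP//B3LYP-D3(BJ)/def2-SVP in the gas phase. For the whole step it gives a reaction energy of 32.5 kcal/mol in electronic energy between the minima at the two ends of the path at ωB97M-V/def2-TZVP//B3LYP-D3(BJ)/def2-SVP in the gas phase.

Now take the guesses one at a time. On the carbon-carbon contact, the blind forecast of 2.18 Å for C5-C6 at the transition state came out 0.57 Å too long. On the carbon-oxygen contact, the forecast of 1.98 Å for C4-O1 came out 0.22 Å too short. On where the saddle point lies, the blind forecast that the transition state would be late does not hold: this is a central transition state. On the height, the blind forecast of 58.0 kcal/mol for the barrier in electronic energy above the minimum at the reactant end of the path at ωB97M-V/def2-TZVP//B3LYP-D3(BJ)/def2-SVP in the gas phase came out 10.5 kcal/mol too low.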